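The bonds to be made and broken can be read from the reaction `C=[C:6](C)[C:2](=O)[CH2:3][CH:4]=O>>O=[C:2]=[CH2:3].C=[C:6](C)[CH:4]=O`: C6-C4 forms, C3-C4 breaks and C2-C6 breaks. In the same step C3-C2 rises to a double bond.

The reactant `C=[C:6](C)[C:2](=O)[CH2:3][CH:4]=O` is an open chain. C2 is a carbonyl carbon, bonded to C3 and C6. C6 belongs to the carbon-carbon double bond and also carries a methyl group. C3 is a methylene carbon that links C2 to C4, and C4 is the aldehyde carbon. On the other side of the arrow stand two molecules. One is `[CH2:3]=[C:2]=O`, which holds C2 and C3, with C2 drawn with two double bonds, one to its oxygen and one to C3. The other is `C=[C:6](C)[CH:4]=O`, in which C6 is bonded to C4. Read from the drawings, C4 exchanges its carbon neighbour C3 for C6, and C2 is left with C3 and its oxygen. Both oxygens stay on their carbons, and no hydrogen changes its carbon as drawn. In the calculation the reacting atoms form a ring of four atoms at the transition state.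

The drawn structures leave three matters open. Where along the path does the transition state lie? How high is it? Do the bonds change together or one after the other? The answers have to come from the calculation, and the conventions come in here. The level is B3LYP-D3(BJ)/def2-SVP in the gas phase and the energies are given in electronic energy, unless something else is named; a barrier is counted from the minimum at the reactant end of the path. By bond order is meant the Wiberg bond order in the IAO basis, by charge the IAO charge.

The atoms to watch along the path are C6, with its bond to C2 and its new contact with C4, and C3, with its bond to C4. 50% into the stretch of the path in which the bonds change, the electronic energy at B3LYP-D3(BJ)/def2-SVP in the gas phase stands at 77.8 kcal/mol above the minimum at the reactant end of the path; C6-C4 is 1.85 Å long (bond order 0.52), C3-C4 is 2.13 Å long (0.38), C2-C6 is 1.78 Å long (0.57).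

Where, then, is the saddle point? The transition state comes at 51% of the stretch of the path in which the bonds change, and judged by how far the bond changes have come, the transition state is central. The climb to it comes out as a barrier of 77.9 kcal/mol in electronic energy above the minimum at the reactant end of the path at B3LYP-D3(BJ)/def2-SVP in the gas phase. Beside it stands a barrier of 83.0 kcal/mol in electronic energy above the minimum at the reactant end of the path at ωB97M-V/def2-TZVP//B3LYP-D3(BJ)/def2-SVP in the gas phase.

The next place to look at lies on the far side of the saddle point, with the same three bonds in view. 73% into the stretch of the path in which the bonds change, the electronic energy at B3LYP-D3(BJ)/def2-SVP in the gas phase stands at 60.8 kcal/mol above the minimum at the reactant end of the path; C6-C4 is 1.61 Å long (bond order 0.87), C3-C4 is 2.33 Å long (0.14), C2-C6 is 2.06 Å long (0.22). At 73% of that stretch the path is not yet at its end: the energy there lies 37.9 kcal/mol above the minimum at the product end of the path. The step carries a 22.9 kcal/mol reaction energy in electronic energy between the minima at the two ends of the path at B3LYP-D3(BJ)/def2-SVP in the gas phase.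

Do the bonds change together or one after the other? Along the path the bonds change in one stage. Bond by bond, C6-C4 reaches half of its change at 50% of the stretch of the path in which the bonds change, C3-C4 reaches half of its change at 42% of that stretch, and C2-C6 reaches half of its change at 53% of that stretch. Of the two bonds that break, C3-C4 is further along than C2-C6 at the transition state.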